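In the reactant `[H]/[N:4]=[CH:2]/[O:8][C:5](C)(C#N)[CH3:7]` the oxygen O8 links two different carbon atoms. On one side stands C2, which carries one hydrogen and is doubly bonded to the nitrogen N4, itself bearing one hydrogen. On the other side stands C5, a carbon with four substituents: O8, a cyano group, a methyl group, and the methyl carbon C7 that holds the hydrogen H7. The products are the alkene `C=C(C)C#N` and the amide `NC=O`.

Reading the two sides against each other gives the list of changes. N4-H7 forms. C7-H7 breaks, and C5-O8 breaks as well. C5-C7 rises to a double bond in the alkene, C2-O8 rises to a double bond in the amide, and N4-C2 drops to a single bond. The six atoms named in these labels are N4, C2, O8, C5, C7 and H7, and at the saddle point the reacting atoms form a ring of six atoms. The whole reaction is `[H]/[N:4]=[CH:2]/[O:8][C:5](C)(C#N)[CH3:7]>>C[C:5](C#N)=[CH2:7].[NH2:4][CH:2]=[O:8]`.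

The saddle point and the minima on both sides of it were optimised at B3LYP-D3(BJ)/def2-SVP in the gas phase; each of the other levels enters as a single point on those geometries. Two questions are then open. How high is the barrier at the level of the geometries, and what does each other level assign to the same step? How far does each of these values stand from the first?

A convention has to precede any energy: what follows is electronic energy at B3LYP-D3(BJ)/def2-SVP in the gas phase wherever nothing else is named, with each barrier counted from the minimum at the reactant end of the path. For this elimination, the barrier in electronic energy above the minimum at the reactant end of the path in the gas phase, always with the saddle point and the minima on both sides as optimised at B3LYP-D3(BJ)/def2-SVP, comes to 36.9 kcal/mol at B3LYP-D3(BJ)/def2-SVP, 37.1 kcal/mol at B3LYP/def2-SVP, 46.1 kcal/mol at M06-2X/def2-TZVP and 44.2 kcal/mol at ωB97M-V/def2-TZVP.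

The reaction energies are taken in the same order of levels. At the level of the geometries the step has a reaction energy of -6.9 kcal/mol in electronic energy between the minima at the two ends of the path at B3LYP-D3(BJ)/def2-SVP in the gas phase. With the dispersion term left out, the result is a reaction energy of -8.4 kcal/mol in electronic energy between the minima at the two ends of the path at B3LYP/def2-SVP//B3LYP-D3(BJ)/def2-SVP in the gas phase. The third level in the series assigns a reaction energy of -2.8 kcal/mol in electronic energy between the minima at the two ends of the path at M06-2X/def2-TZVP//B3LYP-D3(BJ)/def2-SVP in the gas phase. The fourth assigns a reaction energy of -3.9 kcal/mol in electronic energy between the minima at the two ends of the path at ωB97M-V/def2-TZVP//B3LYP-D3(BJ)/def2-SVP in the gas phase.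

What remains is the distance of each barrier from the value at the level of the geometries. As for the dispersion term, at B3LYP-D3(BJ)/def2-SVP, in electronic energy, the D3(BJ) dispersion term moves the barrier, counted from the minimum at the reactant end of the path, by 0.3 kcal/mol, which counts as about the same. For the next level in the series, set against B3LYP-D3(BJ)/def2-SVP, M06-2X/def2-TZVP//B3LYP-D3(BJ)/def2-SVP raises the barrier, counted from the minimum at the reactant end of the path, by 9.2 kcal/mol, both in electronic energy in the gas phase. For the remaining level, set against B3LYP-D3(BJ)/def2-SVP, ωB97M-V/def2-TZVP//B3LYP-D3(BJ)/def2-SVP raises the barrier, counted from the minimum at the reactant end of the path, by 7.3 kcal/mol, both in electronic energy in the gas phase.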